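Look first at what sits on the reacting atoms in `C[N:3](C)C.C1C[CH2:2][C@@H:1]1[Cl:7]>>C[NH+:3](C)C.[Cl-:7].C1C[CH:2]=[CH:1]1`. The ring of `[Cl:7][CH:1]1CC[CH2:2]1` has four members. C1 carries the chlorine Cl7, and its ring neighbour C2 carries the hydrogen H2. N3 in `C[N:3](C)C` carries three methyl groups. The drawing demands its changes as well: N3-H2 forms, H2-C2 breaks, C1-Cl7 breaks, and C2-C1 rises to a double bond. The step drawn here, read from left to right, is an E2 elimination from an alkyl halide with an amine as the base.

The forecaster reasoned that the amine would be a weak base and that the ring would resist flattening, which should push the barrier up. It reasoned that a weak amine could not pull H2 off C2 early. The forecaster expected the stretching of C1-Cl7 to drive the transfer of H2, so the C1-Cl7 change should lead N3-H2. The forecaster expected a late transition state because the base would be weak and a double bond inside the ring would cost energy. It judged that the bond changes would pass through a single saddle with no intermediate, and that the path would run in one stage.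

Each of these claims now has to face the calculation, whose terms come first. Unless something else is named, an energy here is an electronic energy at B3LYP-D3(BJ)/ma-def2-SVP (with p functions on hydrogen) in a conductor-like polarizable continuum model of acetonitrile, and a barrier is counted from the complex of the two partners; the geometries were optimised in that medium too. The bond orders are of Wiberg's kind, in the IAO basis.

How long are N3-H2, H2-C2 and C1-Cl7 on the way up? 26% into the stretch of the path in which the bonds change, the electronic energy at B3LYP-D3(BJ)/ma-def2-SVP (with p functions on hydrogen) in a conductor-like polarizable continuum model of acetonitrile stands at 13.0 kcal/mol above the complex of the two partners; N3-H2 is 1.86 Å long (bond order 0.08), H2-C2 is 1.12 Å long (0.82), C1-Cl7 is 2.16 Å long (0.72).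

Where does the transition state lie? The transition state lies at 59% of the stretch of the path in which the bonds change. The blind forecast that the transition state would be late does not hold: judged by how far the bond changes have come at the transition state, 48% on average (under 40% early, over 60% late), the transition state is central; the per cent of the stretch says where it lies on the way, which is another measure.

How high is the pass? The calculation gives a barrier of 32.4 kcal/mol in electronic energy above the complex of the two partners at ωB97M-V/def2-TZVP//B3LYP-D3(BJ)/ma-def2-SVP (with p functions on hydrogen) in a conductor-like polarizable continuum model of acetonitrile. Next to it stands a barrier of 21.1 kcal/mol in electronic energy above the complex of the two partners at B3LYP-D3(BJ)/ma-def2-SVP (with p functions on hydrogen) in a conductor-like polarizable continuum model of acetonitrile. The blind forecast of 25.0 kcal/mol for the barrier in electronic energy above the complex of the two partners at B3LYP-D3(BJ)/ma-def2-SVP (with p functions on hydrogen) in a conductor-like polarizable continuum model of acetonitrile came out 3.9 kcal/mol too high.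

Do H2-C2 and N3-H2 move as a pair? Along the path H2-C2 and N3-H2 change together.

Which stands further along at the saddle, C1-Cl7 or N3-H2? At the transition state, C1-Cl7 is further along than N3-H2.

And the sequence of C1-Cl7 and N3-H2 along the path? The blind forecast that C1-Cl7 would change before N3-H2 along the path has the numbers leaning in its favour: they put C1-Cl7 ahead, though not by enough on every measure for a firm call. As for the shape of the path, the forecast that the path would run in one stage holds: along the path the bonds change in one stage.

How much of H2-C2 and C1-Cl7 remains on the far side of the saddle, and how much of N3-H2 has been built? 99% into the stretch of the path in which the bonds change, the electronic energy at B3LYP-D3(BJ)/ma-def2-SVP (with p functions on hydrogen) in a conductor-like polarizable continuum model of acetonitrile stands at 2.6 kcal/mol above the complex of the two partners; N3-H2 is 1.05 Å long (bond order 0.76), H2-C2 is 1.85 Å long (0.08), C1-Cl7 is 2.88 Å long (0.03).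

At 99% of that stretch the path is not yet at its end: the energy there lies 8.6 kcal/mol above the minimum at the product end of the path. Next comes a reaction energy in electronic energy between the minima at the two ends of the path at B3LYP-D3(BJ)/ma-def2-SVP (with p functions on hydrogen) in a conductor-like polarizable continuum model of acetonitrile that comes to -6.0 kcal/mol. This step's reaction energy is better taken from ωB97M-V/def2-TZVP, which on the same geometries gives +1.6 kcal/mol.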